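Look at the groups on the reacting atoms in this reaction: `FC(F)(F)[C:6]1=[C:4](c2ncco2)[C@@H:7]2CC[C@H:1]1[C:5]2=[O:8]>>[O+:8]#[C-:5].FC(F)(F)[C:6]1=[CH:1]CC[CH:7]=[C:4]1c1ncco1`. C6 bears a trifluoromethyl group, and C4, its partner across the drawn carbon-carbon double bond, bears an oxazole ring, joined through the ring carbon that lies between nitrogen and oxygen. As drawn, from left to right, this step is a cheletropic loss of carbon monoxide from a cyclic ketone to a diene.

What holds the carbonyl carbon in place? C5 carries O8 and is bonded to C1 and C7, so it forms a one-atom bridge. C1 and C7 each bear one hydrogen. C1 is also bonded to C6, and C7 to C4. On the other side, two methylene groups link C1 and C7. Count round the outer path and you find a six-membered ring of C1, C6, C4, C7 and the two methylene carbons, spanned by C5.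

Which bonds change? C7-C5 and C1-C5 break, and these are the two bonds that tie C5 to the ring. C5 departs with O8 as carbon monoxide, where C5-O8 rises to a triple bond, with the formal positive charge on O8 and the formal negative charge on C5. Inside the ring, C7-C4 rises to a double bond, C6-C1 rises to a double bond, and C4-C6 drops to a single bond. Does any bond form between atoms that were apart? None does. What is new in the product? It is a six-membered ring with two carbon-carbon double bonds joined through C4-C6, and C1 and C7 are now alkene carbons, each still bearing its hydrogen.

Counted from the reactant at its lowest located minimum: electronic energies, gas phase, geometries from B3LYP-D3(BJ)/def2-SVP throughout. -2.4 kcal/mol: by so much this step's barrier moves from B3LYP-D3(BJ)/def2-SVP, 35.0 kcal/mol, to B3LYP-D3(BJ)/def2-TZVP, 32.6 kcal/mol. Of its class 378 steps are computed alike: for them that move has a median of -3.5 kcal/mol, and eight of ten lie between -4.0 kcal/mol and -2.7 kcal/mol: this step lies over the upper end of that span. The barrier at B3LYP-D3(BJ)/def2-SVP with the class's median added came within 0.8 kcal/mol of the barrier at B3LYP-D3(BJ)/def2-TZVP in eight of ten or more of these steps: allow for as much on a next step of the class. On this step itself 35.0 kcal/mol with the median added gives 31.5 kcal/mol, 1.1 kcal/mol from the 32.6 kcal/mol at B3LYP-D3(BJ)/def2-TZVP: outside that allowance.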